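The ring of atoms in which the bonds change can be traced in the labelled reaction `CO/[CH:6]=[CH:8]/[CH:4]=[CH2:5].C1CC1[CH:7]=[S:1]>>CO[C@H:6]1[CH:8]=[CH:4][CH2:5][S:1][C@H:7]1C1CC1`. At the saddle point the reacting atoms form a ring of six atoms, S1, C5, C4, C8, C6 and C7, and the shape is endo, with the cyclopropyl group as reference. The step drawn here, read from left to right, is a hetero-Diels-Alder reaction of a diene with a thiocarbonyl compound. C6 carries the methoxy group and C7 the cyclopropyl group. Two bonds form, C6-C7 and C5-S1. C7-S1 drops to a single bond, C6-C8 drops to a single bond, C4-C5 drops to a single bond and C8-C4 rises to a double bond. The saddle point and the minima on both sides were optimised at B3LYP-D3(BJ)/def2-SVP in the gas phase; each other level named below is a single point on those geometries. How high does the saddle point stand at the level of the geometry? What do the other levels give for the same structures, and how far does each number lie from the first?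

What follows is electronic energy at B3LYP-D3(BJ)/def2-SVP in the gas phase, with each barrier counted from the separated molecules, wherever nothing else is named. The geometry's own level yields a barrier of 7.1 kcal/mol above the separated molecules, in electronic energy at B3LYP-D3(BJ)/def2-SVP in the gas phase. Next, on the same basis set, comes a barrier of 18.2 kcal/mol above the separated molecules, in electronic energy at B3LYP/def2-SVP//B3LYP-D3(BJ)/def2-SVP in the gas phase. A second functional follows on two basis sets. The first of these single points gives a barrier of 10.1 kcal/mol above the separated molecules, in electronic energy at M06-2X/6-311+G(d,p)//B3LYP-D3(BJ)/def2-SVP in the gas phase. The second gives a barrier of 11.6 kcal/mol above the separated molecules, in electronic energy at M06-2X/def2-TZVP//B3LYP-D3(BJ)/def2-SVP in the gas phase. Two other functionals remain, both on the basis set of that second single point. One of them brings a barrier of 7.5 kcal/mol above the separated molecules, in electronic energy at PBE0-D3(BJ)/def2-TZVP//B3LYP-D3(BJ)/def2-SVP in the gas phase. The other brings a barrier of 12.8 kcal/mol above the separated molecules, in electronic energy at ωB97M-V/def2-TZVP//B3LYP-D3(BJ)/def2-SVP in the gas phase.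

Now the reaction energies, in the same order of levels. The closing of the ring comes out first with a reaction energy of -30.9 kcal/mol between the separate, relaxed molecules of the two sides, in electronic energy at B3LYP-D3(BJ)/def2-SVP in the gas phase. Next stands a reaction energy of -21.2 kcal/mol between the separate, relaxed molecules of the two sides, in electronic energy at B3LYP/def2-SVP//B3LYP-D3(BJ)/def2-SVP in the gas phase. The pair on two basis sets consists of a reaction energy of -33.9 kcal/mol between the separate, relaxed molecules of the two sides, in electronic energy at M06-2X/6-311+G(d,p)//B3LYP-D3(BJ)/def2-SVP in the gas phase, and then a reaction energy of -32.3 kcal/mol between the separate, relaxed molecules of the two sides, in electronic energy at M06-2X/def2-TZVP//B3LYP-D3(BJ)/def2-SVP in the gas phase. The remaining two entries are a reaction energy of -36.0 kcal/mol between the separate, relaxed molecules of the two sides, in electronic energy at PBE0-D3(BJ)/def2-TZVP//B3LYP-D3(BJ)/def2-SVP in the gas phase, and then a reaction energy of -35.1 kcal/mol between the separate, relaxed molecules of the two sides, in electronic energy at ωB97M-V/def2-TZVP//B3LYP-D3(BJ)/def2-SVP in the gas phase.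

What remains is the distance of each barrier from that of the geometry's own level, and the dispersion term comes first. At B3LYP-D3(BJ)/def2-SVP, in electronic energy, the D3(BJ) dispersion term lowers the barrier, counted from the separated molecules, by 11.1 kcal/mol. For the second functional, on its first basis set, in electronic energy in the gas phase, the change from B3LYP-D3(BJ)/def2-SVP to M06-2X/6-311+G(d,p)//B3LYP-D3(BJ)/def2-SVP raises the barrier, counted from the separated molecules, by 3.0 kcal/mol. On its second basis set, in electronic energy in the gas phase, the change from B3LYP-D3(BJ)/def2-SVP to M06-2X/def2-TZVP//B3LYP-D3(BJ)/def2-SVP raises the barrier, counted from the separated molecules, by 4.5 kcal/mol. Of the two remaining functionals, the first brings this result: in electronic energy in the gas phase, the change from B3LYP-D3(BJ)/def2-SVP to PBE0-D3(BJ)/def2-TZVP//B3LYP-D3(BJ)/def2-SVP moves the barrier, counted from the separated molecules, by 0.4 kcal/mol: the two values count as about the same. For the other one, in electronic energy in the gas phase, the change from B3LYP-D3(BJ)/def2-SVP to ωB97M-V/def2-TZVP//B3LYP-D3(BJ)/def2-SVP raises the barrier, counted from the separated molecules, by 5.7 kcal/mol.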